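What is the barrier of the step `FC(F)(F)[C:8]([C@H:2](c1ccccc1)[CH2:1][CH:9]=[CH2:5])=[CH2:3]>>FC(F)(F)/[C:8](=[CH:2]/c1ccccc1)[CH2:3][CH2:5][CH:9]=[CH2:1]`, and how far does its number depend on what is being counted?

The bond C5-C3 has to be made and the bond C1-C2 has to be broken. In the reactant, C2 carries the phenyl ring and stands between C1 and C8. C8 carries the trifluoromethyl group and a double bond to the methylene end C3, and C1 is joined to C9, which has a double bond to the methylene end C5. C5-C9 drops to a single bond and C8-C3 drops to a single bond, while C9-C1 rises to a double bond and C2-C8 rises to a double bond. At the transition state the reacting atoms form a ring of six atoms, and its shape is a chair.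

As drawn, from left to right, this step is a Cope rearrangement.

How high does the saddle point stand above the reactant? Does that height change from one kind of energy to the next, or with the level of theory? And where does the step end?

A number needs a convention: the level is ωB97M-V/def2-TZVP//B3LYP-D3(BJ)/def2-SVP in the gas phase and the energies are given in electronic energy, unless something else is named; a barrier is counted from the reactant at its lowest located minimum. Starting from the bare electronic energy, the calculation finds a barrier in electronic energy above the reactant at its lowest located minimum at ωB97M-V/def2-TZVP//B3LYP-D3(BJ)/def2-SVP in the gas phase that comes to 36.3 kcal/mol.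

The next kind of energy includes the zero-point term, and here the calculation has a barrier in electronic energy with zero-point energy above the reactant at its lowest located minimum at ωB97M-V/def2-TZVP//B3LYP-D3(BJ)/def2-SVP in the gas phase that comes to 35.5 kcal/mol. Enthalpy comes next, with a barrier in enthalpy above the reactant at its lowest located minimum at ωB97M-V/def2-TZVP//B3LYP-D3(BJ)/def2-SVP in the gas phase that comes to 34.9 kcal/mol.

The free energy of activation is the free energy of the saddle point minus that of the reactant, with enthalpy and the entropy term both included, at a chosen standard state.

The harmonic treatment gives a barrier in free energy (harmonic, 1 atm) above the reactant at its lowest located minimum at ωB97M-V/def2-TZVP//B3LYP-D3(BJ)/def2-SVP in the gas phase that comes to 37.1 kcal/mol. Treating the low modes after Grimme, the calculation arrives at a barrier in free energy (low modes after Grimme, 1 atm) above the reactant at its lowest located minimum at ωB97M-V/def2-TZVP//B3LYP-D3(BJ)/def2-SVP in the gas phase that comes to 36.4 kcal/mol. The standard state is the remaining choice, and the harmonic treatment now gives a barrier in free energy (harmonic, 1 M) above the reactant at its lowest located minimum at ωB97M-V/def2-TZVP//B3LYP-D3(BJ)/def2-SVP in the gas phase that comes to 37.1 kcal/mol.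

The geometries now stay as they are, and only the level of theory is changed. With the saddle point and the minima on both sides kept as optimised at B3LYP-D3(BJ)/def2-SVP, the barrier in electronic energy above the reactant at its lowest located minimum in the gas phase comes to 29.2 kcal/mol at B3LYP-D3(BJ)/def2-SVP, 32.5 kcal/mol at M06-2X/6-31G(d), 30.9 kcal/mol at PBE0-D3(BJ)/def2-TZVP and 36.3 kcal/mol at ωB97M-V/def2-TZVP.

The continuum models come last. Going from the gas phase to the SMD (solvation model based on density) continuum model of toluene at B3LYP-D3(BJ)/def2-SVP, in electronic energy, moves the barrier, counted from the reactant at its lowest located minimum, by 0.5 kcal/mol, which counts as about the same. Going from the gas phase to the SMD (solvation model based on density) continuum model of acetonitrile at B3LYP-D3(BJ)/def2-SVP, in electronic energy, moves the barrier, counted from the reactant at its lowest located minimum, by 0.3 kcal/mol, which counts as about the same.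

What remains is where the step leads. The step ends with a -4.5 kcal/mol reaction energy in electronic energy between the minima at the two ends of the path at ωB97M-V/def2-TZVP//B3LYP-D3(BJ)/def2-SVP in the gas phase. It also has a -5.6 kcal/mol reaction energy in electronic energy between the minima at the two ends of the path at B3LYP-D3(BJ)/def2-SVP in the gas phase.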